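I start from the drawing: `CS[C:9](=[S:8])[O:5][c:1]1ccc(-c2ccccc2Cl)cc1>>CS[C:9]([S:8][c:1]1ccc(-c2ccccc2Cl)cc1)=[O:5]`.

C1-S8 forms and C1-O5 breaks. C1 is a carbon of the ring that stays bonded to the chlorine-bearing aryl ring, which stands para to it. O5-C9 rises to a double bond. C9-S8 drops to a single bond. C9 keeps its methylthio group throughout.

The step drawn here, read from left to right, is a 1,3 shift of an aryl group from oxygen to sulfur in O-aryl thiono compounds.

Now I set out what is open. How high is the saddle point of this step? How far does that number differ from one level to the next, with the structures held as they are? And what reaction energy does each level give?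

I fix the structures. The saddle point and the minima on both sides were optimised at B3LYP-D3(BJ)/def2-SVP, in gas phase. Every other level I take is a single point on those structures.

Unless something else is named, an energy here is an electronic energy at B3LYP-D3(BJ)/def2-SVP in the gas phase and a barrier is counted from the reactant at its lowest located minimum. I begin with the level of the geometry itself. In the calculation, the step has a 40.1 kcal/mol barrier above the reactant at its lowest located minimum, in electronic energy at B3LYP-D3(BJ)/def2-SVP in the gas phase.

Now the other levels, one functional after another, one basis set after another. Next comes a 39.2 kcal/mol barrier above the reactant at its lowest located minimum, in electronic energy at B3LYP-D3(BJ)/6-31G(d)//B3LYP-D3(BJ)/def2-SVP in the gas phase. Then I have a 37.8 kcal/mol barrier above the reactant at its lowest located minimum, in electronic energy at B3LYP-D3(BJ)/def2-TZVP//B3LYP-D3(BJ)/def2-SVP in the gas phase. With the second functional, I get a 44.3 kcal/mol barrier above the reactant at its lowest located minimum, in electronic energy at ωB97X-D/def2-SVP//B3LYP-D3(BJ)/def2-SVP in the gas phase. The last single point gives a 41.7 kcal/mol barrier above the reactant at its lowest located minimum, in electronic energy at ωB97X-D/6-311+G(d,p)//B3LYP-D3(BJ)/def2-SVP in the gas phase.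

I turn to the far end of the path, where the carbonyl group stands at C9 and the aryl group sits on sulfur. The level of the geometry gives a reaction energy that comes to -13.5 kcal/mol between the reactant and the product, each at its lowest located minimum, in electronic energy at B3LYP-D3(BJ)/def2-SVP in the gas phase. Next comes a reaction energy that comes to -13.3 kcal/mol between the reactant and the product, each at its lowest located minimum, in electronic energy at B3LYP-D3(BJ)/6-31G(d)//B3LYP-D3(BJ)/def2-SVP in the gas phase. Then I have a reaction energy that comes to -15.9 kcal/mol between the reactant and the product, each at its lowest located minimum, in electronic energy at B3LYP-D3(BJ)/def2-TZVP//B3LYP-D3(BJ)/def2-SVP in the gas phase. The second functional gives a reaction energy that comes to -13.4 kcal/mol between the reactant and the product, each at its lowest located minimum, in electronic energy at ωB97X-D/def2-SVP//B3LYP-D3(BJ)/def2-SVP in the gas phase. The last single point gives a reaction energy that comes to -15.2 kcal/mol between the reactant and the product, each at its lowest located minimum, in electronic energy at ωB97X-D/6-311+G(d,p)//B3LYP-D3(BJ)/def2-SVP in the gas phase.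

Now I set each barrier beside the one at the level of the geometry, in the same order as before.

Going from B3LYP-D3(BJ)/def2-SVP to B3LYP-D3(BJ)/6-31G(d)//B3LYP-D3(BJ)/def2-SVP, in electronic energy in the gas phase, moves the barrier, counted from the reactant at its lowest located minimum, by 0.9 kcal/mol: the two values count as about the same. Then the next basis set: going from B3LYP-D3(BJ)/def2-SVP to B3LYP-D3(BJ)/def2-TZVP//B3LYP-D3(BJ)/def2-SVP, in electronic energy in the gas phase, lowers the barrier, counted from the reactant at its lowest located minimum, by 2.3 kcal/mol. I move on to the second functional. Going from B3LYP-D3(BJ)/def2-SVP to ωB97X-D/def2-SVP//B3LYP-D3(BJ)/def2-SVP, in electronic energy in the gas phase, raises the barrier, counted from the reactant at its lowest located minimum, by 4.2 kcal/mol. One comparison remains: going from B3LYP-D3(BJ)/def2-SVP to ωB97X-D/6-311+G(d,p)//B3LYP-D3(BJ)/def2-SVP, in electronic energy in the gas phase, raises the barrier, counted from the reactant at its lowest located minimum, by 1.6 kcal/mol.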